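`C[C:7](C)=[S+:3][O-:1].COC(=O)[C:4](OC(C)=O)=[CH2:5]`

Two methyl groups sit on C7, the carbon end of the sulfine, and S3 and O1 come next along the chain; on the alkene, C4 carries an acetoxy group and a methyl ester, and C5 is a bare methylene end: `C[C:7](C)=[S+:3][O-:1].COC(=O)[C:4](OC(C)=O)=[CH2:5]>>COC(=O)[C@:4]1(OC(C)=O)[C:7](C)(C)[S:3][O:1][CH2:5]1`. The step drawn here, read from left to right, is a 1,3-dipolar cycloaddition of a sulfine (a thiocarbonyl oxide) to an alkene.

The sulfine is a three-atom unit, running C7, S3, O1. C7 has a double bond to S3 and bears no hydrogen. S3 has a formal positive charge, and O1, the terminal atom, has a formal negative charge. The partner is an acrylate ester with an acetoxy group on its alpha carbon. C4 is bonded directly to the ester carbonyl carbon and to the acetate through that group's oxygen, and C5 has two hydrogens and no other substituent. The ester and the acetoxy group are drawn the same on both sides of the arrow.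

Two bonds form. C7-C4 joins the carbon end of the sulfine to the substituted alkene carbon, so two carbons without hydrogen become neighbours. O1-C5 joins the oxygen terminus to the methylene end. C7-S3 drops to a single bond, and C4-C5 drops to a single bond as well. Sulfur and oxygen are joined by a single line in both the sulfine and the product.

At the transition state the reacting atoms form a ring of five atoms, with the shape exo and with the methyl ester's carbonyl group s-trans to the reacting C4-C5 double bond.

New in the product is a saturated five-membered ring of C4, C7, S3, O1 and C5, with no formal charges left. C4 is now a stereocentre as drawn.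

The geometries come from B3LYP-D3(BJ)/def2-SVP; the barriers, electronic energies in the gas phase, count from the separated molecules. This step's barrier reads 19.3 kcal/mol at B3LYP/def2-SVP and 7.5 kcal/mol at B3LYP-D3(BJ)/def2-SVP, a move by -11.8 kcal/mol. Of its class 435 steps are computed alike: for them that move has a median of -10.3 kcal/mol, and eight of ten lie between -12.5 kcal/mol and -8.1 kcal/mol: this step lies inside that span. The barrier at B3LYP/def2-SVP with the class's median added came within 2.2 kcal/mol of the barrier at B3LYP-D3(BJ)/def2-SVP in eight of ten or more of these steps: allow for as much on a next step of the class. This step's own sum, 9.0 kcal/mol, misses its barrier at B3LYP-D3(BJ)/def2-SVP by 1.5 kcal/mol: within the allowance; taken as it is, the barrier at B3LYP/def2-SVP misses that at B3LYP-D3(BJ)/def2-SVP by 11.8 kcal/mol; this step is one of the 435 steps counted. The def2-SVP basis is too small for the bonds of oxidised sulfur. This step's barrier is better taken from ωB97M-V/def2-TZVP, which on the same geometries gives 19.3 kcal/mol.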